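`C=[C:11]=[CH:8]C.N[C:1]#[N:10]>>C=[C:11]1[N:10]=[C:1](N)[CH:8]1C` is the first reaction, and `CC(=O)[N:12]=[C:5]=O.[H][H]>>CC(=O)[NH:12][CH:5]=O` is the second reaction. When the methyl-bearing allene meets cyanamide and acetyl isocyanate meets dihydrogen, which of the two barriers stands higher in electronic energy, and how much lies between them in free energy?

The first reaction starts from an allene and cyanamide. The allene is a chain of four carbons. A methylene end carries a double bond to C11, and C11 carries another double bond to C8. C11 is the middle carbon of the cumulated unit and bears no hydrogen. C8 bears one hydrogen and the methyl group. Cyanamide is a row of three heavy atoms: an amino nitrogen, C1 and N10. C1 carries the amino group, and a triple bond joins C1 to N10, the terminal atom of the cyano group.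

Two new bonds link the allene to cyanamide. C8-C1 forms at the methyl-bearing carbon. C11-N10 forms at the middle carbon of the allene. C8-C11 drops to a single bond. C1-N10 drops to a double bond. The double bond from C11 to the methylene end is the same on both sides of the drawing.

The product of the first reaction holds a ring of four atoms, with C8, C1, N10 and C11 in that order around it. Three of the ring atoms are carbons and one is nitrogen. Each ring carbon bears a group outside the ring: C8 the methyl group, C1 the amino group, C11 the methylene group. The cyano group of the start is gone, and the amino group now sits on a ring carbon that is double-bonded to the ring nitrogen.

The second reaction starts from acetyl isocyanate and dihydrogen. In the isocyanate an acetyl group sits on N12. N12 carries a double bond to C5, and C5 carries a double bond to its oxygen, which gives C5 two double bonds. Dihydrogen is the pair Ha and Hb, held by one bond.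

Here Ha-Hb breaks. C5-Hb forms, and N12-Ha forms. Each hydrogen thus ends on a different heavy atom of the isocyanate unit. N12-C5 drops to a single bond. The double bond from C5 to its oxygen is the same on both sides, and the acetyl group is untouched.

The product of the second reaction is an open chain. N12 bears Ha and stands between the acetyl carbonyl group and a formyl group, whose carbon is C5 with Hb on it. The cumulated unit of the start is gone, and the product has two carbonyl groups with a nitrogen between them.

Set side by side, the two drawings share a frame. All atoms in both are neutral. In each, two bonds form, and a double bond between the atoms of the starting unit drops to a single bond. At the transition state of each reaction the reacting atoms form a ring of four atoms. The drawn products part ways: the first reaction's product keeps a ring, and the second reaction's product is a chain. A bond breaks outright in the second reaction alone. The carbonyl groups belong to the second reaction, the amino group and the methyl-bearing carbon to the first.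

The drawn bonds to hydrogen sort the pair: one or more of the bonds that form or break in the second reaction end at a hydrogen atom, in the first reaction none does; both start from two molecules and end as one; the two are paired because their electronic barriers lie within 5.0 kcal/mol, their heavy atoms within three, they share no molecule and are not of one class.

All barriers here stand at ωB97M-V/def2-TZVP on geometries from B3LYP-D3(BJ)/def2-SVP in the gas phase; each barrier is counted from the separated molecules. Temperature 298.15 K; zero-point and thermal terms from a frequency calculation at B3LYP-D3(BJ)/def2-SVP.

From electronic energy to free energy, the first reaction's barrier in kcal/mol reads 55.7 (electronic energy), 56.4 (zero-point energy added), 55.5 (enthalpy), 67.9 (free energy, harmonic, 1 atm), 66.3 (free energy, low modes after Grimme, 1 M).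

From electronic energy to free energy, the second reaction's barrier in kcal/mol reads 59.9 (electronic energy), 61.8 (zero-point energy added), 60.0 (enthalpy), 68.9 (free energy, harmonic, 1 atm), 67.1 (free energy, low modes after Grimme, 1 M).

From 1 atm to 1 M both free-energy barriers fall by 1.9 kcal/mol at 298.15 K (RT ln 24.46): in each reaction two molecules become one saddle point. The low modes' treatment after Grimme moves the first reaction's barrier by +0.3 and the second's by +0.1 kcal/mol in the last step, apart from the standard state.

The second reaction's barrier is the higher by 4.2 kcal/mol in electronic energy; in free energy (low modes after Grimme, 1 M) no more than 1.0 kcal/mol lies between the two.

Zero-point energy changes the first reaction's barrier less the second's by -1.2, the step to enthalpy by +0.9, the step to free energy by +3.5 and the last step by +0.2 kcal/mol: +3.4 kcal/mol in all, from -4.2 kcal/mol in electronic energy to -0.8 kcal/mol in free energy (low modes after Grimme, 1 M); a plus raises the first reaction's barrier against the second's.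

The largest of the four parts is that of the step to free energy; that step leads in 42 of every 100 pairs of this kind (a hydrogen at the changing bonds in one reaction alone; both from two molecules to one) chosen as this one is, computed alike, in which one step leads at all; what the step to free energy gives, zero-point energy takes back in part.

From enthalpy to free energy (harmonic, 1 atm) the first reaction's barrier shifts by +12.4 and the second reaction's by +8.9 kcal/mol; 3.5 kcal/mol lies between the two steps, and the higher one is the first reaction's.

The first reaction: translation +10.5, rotation +4.9, vibrations -3.0 kcal/mol: together the step of +12.4 kcal/mol from enthalpy to free energy (harmonic, 1 atm).

Of the second reaction's step of +8.9 kcal/mol from enthalpy to free energy (harmonic, 1 atm), translation gives +8.3, rotation +0.9, the vibrations -0.3 kcal/mol.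

The gap between the two steps comes from the motion of whole molecules (translation and rotation), 6.2 kcal/mol; 2.7 kcal/mol of it is taken back by the vibrations; in 82 of 100 pairs of this kind in which this step leads the larger of the two differences comes from the motion of whole molecules.

In 67 of 100 pairs of this kind the zero-point step is the lower where a hydrogen is among the atoms whose bonds form or break; in this pair it is the other way round; here every pair of the kind is counted, whichever step leads, and only the two zero-point steps are compared.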